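`C[C@@:6]1([CH:1]=O)[CH:9]=[CH:8][CH:5]=[C:4]1Cl>>C[C:6]1=[C:4](Cl)[CH:5]=[CH:8][C@H:9]1[CH:1]=O`

`C[C@:6]1([CH:1]=O)[CH:9]=[CH:8][CH:5]=[C:4]1C=O>>C[C:6]1=[C:4](C=O)[CH:5]=[CH:8][C@@H:9]1[CH:1]=O`

Taken from left to right as drawn, the one reaction is a [1,5]-sigmatropic shift of an acyl group around a cyclopentadiene ring and so is the other.

Both reactions keep the same five-membered carbon ring, made up of C6, C9, C8, C5 and C4, with a methyl group on C6 and a formyl group whose carbon is C1. On the left-hand side of the chloro member and of the formyl member alike stands a cyclopentadiene whose saturated ring carbon is C6, which bears C1. On the right-hand side stands an isomeric cyclopentadiene whose saturated ring carbon is C9, which now bears C1. The right-hand side has the new bond C1-C9, and C1-C6 is lost. C6-C4 rises to a double bond. C8-C5 rises to a double bond. C9-C8 drops to a single bond. C5-C4 drops to a single bond. The one group that is changed stands on C4 on both sides: a chlorine atom in the chloro member, a second formyl group in the formyl member. C4 is itself an end of two bonds that change, C6-C4 and C5-C4. The group sits next to C6, an end of the lost bond, and further off from C9, with C6 between C4 and C9.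

The same structures, those optimised at B3LYP-D3(BJ)/def2-SVP, are used at both levels; for both members the reaction energy is taken between the reactant and the product, each at its lowest located minimum, right-hand side less left-hand side; reaction energies are ranked with their signs, the more negative being the lower, and not ranked at 1.0 kcal/mol or less apart; the reaction energies compared are electronic ones, for the gas phase. Taken at B3LYP/def2-SVP, the reaction energy is -2.4 kcal/mol in the chloro member's case and 0.6 kcal/mol in the formyl member's, so that the chloro member lies 3.0 kcal/mol lower. At B3LYP-D3(BJ)/def2-SVP, -1.4 kcal/mol is computed as the reaction energy of the chloro member, 1.7 kcal/mol as that of the formyl member, so that the chloro member lies 3.1 kcal/mol lower. On paper, the formyl member's reaction forwards and the chloro member's backwards add up to an exchange, whose energy is the formyl member's reaction energy less the chloro member's. The step from B3LYP/def2-SVP to B3LYP-D3(BJ)/def2-SVP changes the reaction energy of the chloro member by +1.0 kcal/mol and that of the formyl member by +1.1 kcal/mol; with its sign, the difference is +3.0 kcal/mol before and +3.1 kcal/mol after the change, 0.1 kcal/mol apart. Within the class (155 counted pairs from 129 reactions), this change of level shifts a reaction energy by 0.9 kcal/mol and the difference within a pair by 0.3 kcal/mol, median sizes; in eight pairs out of ten the difference changes by at most 0.8 kcal/mol; ranking is possible at B3LYP/def2-SVP for 77 pairs: at B3LYP-D3(BJ)/def2-SVP the ranking comes out the same in 66, opposite in none, too close to call in 11; that count includes this pair. If the pair is a new one of this class, carry the difference at B3LYP/def2-SVP over unchanged; eight times out of ten the difference at B3LYP-D3(BJ)/def2-SVP lies within 0.8 kcal/mol of that; the lower member stays the lower in 66 of 77 pairs that can be ranked; for a single reaction energy the median shift is 0.9 kcal/mol, two times the difference's 0.3 kcal/mol or more; the accuracy of either level is not what these counts test. Carried over unchanged, this pair's difference would be off by 0.1 kcal/mol, within the 0.8 kcal/mol allowed; the chloro member stays the lower member, at B3LYP/def2-SVP and at B3LYP-D3(BJ)/def2-SVP.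

How often such an estimate holds was counted on some computed cases of the class; for further cases it may hold less often.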